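`CC(C)(C)[CH:5]=[C:2]=O.COC=[C:3]=[O:1]`

C5-C3 forms and C2-O1 forms in this step, while C5-C2 drops to a single bond and C3-O1 drops to a single bond. Each of the two reacting molecules brings a pair of adjacent labelled atoms: C5 and C2 from one, C3 and O1 from the other. One molecule is tert-butylketene, `CC(C)(C)[CH:5]=[C:2]=O`. Its C5 is the terminal carbon, carrying one hydrogen and the tert-butyl group, and its C2 is the central carbon, double-bonded to C5 on one side and to an unlabelled oxygen on the other. The other molecule is methoxyketene, `COC=[C:3]=[O:1]`. Its C3 is the central carbon, double-bonded to O1 on one side and on the other to a carbon that carries one hydrogen and the methoxy group. The product is `CO/C=[C:3]1\[C@@H:5](C(C)(C)C)[C:2](=O)[O:1]1`. Its ring has four members, three carbons and one oxygen. Around the ring, C3 is joined to C5, C5 to C2, C2 to O1 and O1 to C3. The tert-butyl group stays on C5, which now has single bonds to C3, to C2, to this group and to its hydrogen, and the product is drawn with a defined configuration at this carbon. C2 keeps its unlabelled oxygen as a carbonyl group outside the ring. O1 is now the ring oxygen. C3 keeps its double bond to the carbon with the methoxy group, and that double bond now stands outside the ring, with the methoxy group and the hydrogen on its outer carbon. The product holds every atom of both ketenes.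

As drawn, this reaction is a [2+2] cycloaddition of two ketenes to a 4-alkylidene beta-lactone (the diketene type); a card of that class is counted over 35 such reactions that we have computed ourselves, each with a path that joins its two ends; all of them pair two monosubstituted ketenes, have an acceptor group, an alkyl group or a group bound through O, N, S or Se as their varied group, and have 11 to 14 non-hydrogen atoms in all. At ωB97M-V/def2-TZVP//B3LYP-D3(BJ)/def2-SVP in the gas phase, all energies are electronic; a barrier counts from the separated molecules. Eight of ten barriers of the card lie between 11.2 kcal/mol and 25.5 kcal/mol; the median is 18.5 kcal/mol. How far such an estimate carries, the members show: left out in turn and given the median of the others, they are missed by 4.8 kcal/mol on the mean; for 26% of them the estimate lies within two kcal/mol. Left out in its turn, this reaction is given 18.9 kcal/mol. The barrier from the calculation itself is 13.8 kcal/mol. This barrier lies inside the span in which eight of ten of the card's barriers lie. The estimate missed by 5.1 kcal/mol, too high; that is about as large as the card's mean error of 4.8 kcal/mol. At the saddle point, C5-C3: between 1.63 Å and 1.89 Å in eight of ten of the card's reactions, 1.71 Å by the card's estimate, 1.76 Å in the calculation; C2-O1: between 2.35 Å and 2.48 Å in eight of ten of the card's reactions, 2.41 Å by the card's estimate, 2.48 Å in the calculation. The saddle point is early, judged by how far the bond changes have come.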